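The drawn structures come first: `c1cc(OCc2ccc(cc2)S(=O)(NC)=O)cc2c(Oc3cc(ccc3)[C:4]#[CH:6])ncnc21.C1CCCC(C1)[N:8]=[N+:9]=[N-:1]>>c12ncnc(Oc3cccc(-[c:4]4[cH:6][n:1][n:9][n:8]4C4CCCCC4)c3)c1cc(cc2)OCc1ccc(cc1)S(=O)(NC)=O`. What can be read from them without any number? In the substrate, C4 and C6 are the two alkyne carbons: C4 bears an aryl ring and C6 bears a hydrogen. That aryl ring is linked through an oxygen atom to a fused ring system, which carries, through a second oxygen atom, a benzyl group with a sulfonamide. In the cyclohexyl azide the nitrogen chain runs N8, N9, N1, and N8 bears the cyclohexyl ring. Two bonds form, C6-N1 and C4-N8. In the product the triazole ring carries the cyclohexyl ring on N8 and the aryl ring on C4. The drawing shows a cycloaddition of an azide to a terminal alkyne that gives the 1,5-triazole.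

What has to be known next? How high the barrier should be, and how long each forming bond should be at the saddle point. The forecaster was given the drawings, the changing bonds, the method and the questions, but no number. The forecaster reasoned that with no catalyst the alkyne would have to bend and the azide would have to lose its linearity. It reasoned that this distortion would be the main cost in the barrier, despite the strong energy release of the ring closure. The forecaster thought that contact with the remote parts of the substrate might stabilise the two partners somewhat. It concluded that this would raise the barrier slightly.

For the lengths, the forecaster reasoned that C6, a terminal carbon, could approach the small terminal nitrogen N1 closely. It expected the aryl ring and the cyclohexyl group to repel each other and hold back the bond from C4 to N8. The forecaster thought the aryl group would also stabilise charge or spin developing at C4. It concluded that C4-N8 would be the longer contact at the transition state.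

Before any energy can be judged, its basis must be plain. The source of both geometries and energies is a neural network potential named OrbMol v2. The potential approximates ωB97M-V/def2-TZVPD. Geometries and energies both carry a correction from a small network trained on similar steps at the potential's target DFT level. Numbers mean gas-phase electronic energy, measured from the complex of the two partners.

How high is the climb, then? The calculation shows a barrier that comes to 23.5 kcal/mol. The blind forecast of 23.0 kcal/mol for the barrier ended up 0.5 kcal/mol too low. One arrangement and conformer of the partners was followed, and a lower one is not ruled out.

And what does the whole step release? For that question the answer is a reaction energy that comes to -69.5 kcal/mol from the first minimum to the last.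

What do the formed bonds measure, as a yardstick for the saddle point? The product has C6-N1 measuring 1.35 Å at the product end and C4-N8 measuring 1.36 Å in the path's last minimum.

How far have the bonds changed at the saddle point? GFN2-xTB supplied the Wiberg bond orders and the charges. The alkyne link shows a C6-C4 bond order of 2.53 at the saddle point. The azide chain shows an N8-N9 bond order of 1.50 and an N9-N1 bond order of 2.03. The new contacts show a C6-N1 bond order of 0.30 and a C4-N8 bond order of 0.22.

That leaves the two lengths themselves. The computed structure shows C6-N1 measuring 2.09 Å at the transition state. The forecast of 2.05 Å for C6-N1 lay 0.04 Å too short. The other contact has C4-N8 of length 2.18 Å at the saddle point. The forecast of 2.30 Å for C4-N8 turned out 0.12 Å too long.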